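Note to self on the chlorine and cyclopropyl case. Start at the reactant end of the path, with no bond changed yet, and write the whole step down: `O=[C:6]1[O:2][C@H:3]2[CH:10]=[CH:5][C@:4]1(Cl)[CH:8]=[C:9]2C1CC1>>O=[C:6]=[O:2].Cl[c:4]1[cH:5][cH:10][cH:3][c:9](C2CC2)[cH:8]1`. The step drawn here, read from left to right, is a retro-Diels-Alder loss of carbon dioxide from the bicyclic adduct of a 2-pyrone and an alkyne.

The left side is one molecule, a cage with C3 and C4 as its bridgeheads. Three bridges of two atoms each run between those bridgeheads: O2 with C6, C10 with C5, and C9 with C8. Going round from C3, O2 is joined to C6, C6 carries a carbonyl oxygen outside the cage, and C6 is joined to C4, so the first bridge is a cyclic ester link. Any two bridges plus the bridgeheads make a six-membered ring, and the cage holds three such rings. The right side is two molecules: carbon dioxide, built from C6, O2 and the carbonyl oxygen, and a benzene ring of C3, C4, C5, C8, C9 and C10 that keeps both substituents.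

Two bonds break: C4-C6 and C3-O2. They sit at the two ends of the ester bridge, so that bridge leaves as one unit. No bond forms between atoms that started apart. O2-C6 rises to a double bond, and C6 then has two double bonds to oxygen. In the reactant C5-C10 and C8-C9 are drawn double, while C4-C5, C4-C8, C10-C3 and C3-C9 are drawn single. On the right each of them is a bond of the benzene ring.

Now the groups at the reacting atoms. C4 carries the chlorine and no hydrogen, and its ring neighbours are C5, C6 and C8. C3 carries a hydrogen, and its ring neighbours are O2, C10 and C9. The cyclopropyl group is on C9, directly next to C3, and its own ring stays as drawn on both sides. C5, C8 and C10 each carry a hydrogen. The two breaking bonds therefore differ as drawn: C4-C6 joins two carbons at the chlorine-bearing bridgehead, and C3-O2 joins carbon to oxygen at the hydrogen-bearing bridgehead. On the right, the chlorine on C4 and the cyclopropyl group on C9 stand on ring carbons with C8 between them.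

Energies are electronic, at B3LYP-D3(BJ)/def2-SVP in the gas phase, counted from the minimum at the reactant end of the path; how far a bond has come means the share made of its change in Wiberg bond order between the path's two ends. This step's barrier is 14.8 kcal/mol and its reaction energy -56.0 kcal/mol. At the saddle point C4-C6 measures 1.82 Å (bond order 0.58) and C3-O2 measures 1.88 Å (bond order 0.48). The 372 steps of its class, computed alike, have a median of 39% for how far the two breaking bonds have come at the saddle point, and eight of ten lie between 36% and 41%; here it is 40% on the mean: this step lies at the upper edge of that span, within a point of its end. Cut in two at their median reaction energy, -53.4 kcal/mol, these steps stand so: the more downhill half has its saddle points at a median of 39%, the other half at 39%: within a point of each other: in this class the two halves do not part; this step is of the more downhill half. Three classes computed alike, in the order of their median reaction energies, each with that median and with the median of how far the bonds have come at its saddle points: this step's class, 372 steps: -53.4 kcal/mol, 39%; a 6 pi electrocyclic ring closure, 176 steps: -22.7 kcal/mol, 40%; a four-electron ring opening of a 1-azetine, 354 steps: -6.3 kcal/mol, 47%. In 0 of every 100 steps of this step's class the bond that stands in C4-C6's place is further along at the saddle point than the one in C3-O2's, in 83 the other way round; in 17 the two are level or no call can be made; for this step no call can be made. In this step's class the bonds have come within 3 points of the class's median in eight of ten or more of the steps: so much to allow for on a next step of the class.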